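Seeing `c1(c(C)cccc1C)NC([C@@H](C[N:9]1CCCC1)N1CCCC1)=O.[Br:4][CH2:6]C=C>>C1C[N+:9]([CH2:6]C=C)(CC1)C[C@H](C(=O)Nc1c(C)cccc1C)N1CCCC1.[Br-:4]`, the forecaster reasoned that N9 would attack C6 from behind and that bromide would leave. The change drawn is a substitution of halide by a tertiary amine. The substrate carries two five-membered nitrogen rings. One of these nitrogens, N9, is linked through a methylene group to the stereocentre, and the other ring sits directly on that stereocentre. In the allyl bromide, C6 lies between the vinyl group and the bromine. N9 has three carbon neighbours in the substrate and four in the product, where it bears a formal positive charge.

The forecaster reasoned that only the attraction within the pair of ions would pay for separating the charges. It expected this cost to make the step slow. The forecaster argued that the vinyl group beside C6 would stabilise that carbon at the saddle point and that bromide would leave readily. The forecaster judged that N9 would pay a price on becoming quaternary, given the second pyrrolidine and the anilide on the carbon next to its methylene. The amide hydrogen might bind the bromine in the reactants, and weakening that contact could raise the barrier slightly. The forecaster concluded that any help from this hydrogen to the departing bromide would be partial. From this balance it arrived at one figure for the free energy barrier. It expected a stretched C6-Br4 bond and expected N9-C6 to stay clearly longer than in the product.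

Behind both energies and geometries stands the neural network potential OrbMol v2. In what follows, the scale is gas-phase free energy (298 K, 1 atm, low modes after Grimme), from the complex of both partners, unless noted. For this step the computation yields a barrier that comes to 28.6 kcal/mol. The blind forecast of 17.0 kcal/mol for the barrier turned out 11.6 kcal/mol too low. The path started from a single initial conformer.

For the saddle point, charges and Wiberg bond orders come from GFN2-xTB. This structure has an angle N9-C6-Br4 of 155° at the saddle. Its two changing bonds appear as N9-C6 with a bond order of 0.28 at the saddle point and C6-Br4 with a bond order of 0.49. On the two partners, the substrate has given up charge at the saddle point, and the allyl bromide has taken up charge at the saddle point.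

The lengths complete the comparison of the structures. The reactant side shows C6-Br4 of length 1.97 Å at the path's start, and the computed saddle point shows a C6-Br4 length of 2.51 Å at the saddle. The forecast of 2.45 Å for C6-Br4 turned out 0.06 Å too short. The product side shows N9-C6 at 1.51 Å at the end of the path, and the saddle point has N9-C6 at 2.10 Å in the transition structure. The forecast of 2.08 Å for N9-C6 came out 0.02 Å too short. The potential was built to copy ωB97M-V/def2-TZVPD.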